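Note to self, reading this one from the drawing. Groups on the reacting atoms, as drawn in `C[C:7](=O)[C@H:8](C)[C:5]([NH2:1])=O`: C8 holds a methyl group and one hydrogen, C7 is a ketone carbon with a methyl group of its own, and C5 is an amide carbon whose nitrogen, N1, bears two hydrogens. The whole step as drawn: `C[C:7](=O)[C@H:8](C)[C:5](=O)[NH2:1]>>C[CH:8]=[C:5]=O.C[C:7](=O)[NH2:1]`. The class of this step gathers steps that start from one molecule, drawn from two public data sets and recomputed at one level, in each of which, as here, a carbon-nitrogen bond forms, a carbon-carbon bond breaks, a carbon-nitrogen bond breaks and a carbon-carbon single bond becomes a double bond. For the class it counts which bonds change and which of them share an atom, nothing else in the molecule; no member has more than 10 non-hydrogen atoms. C8 is a stereocentre as drawn, and it is bonded to both carbonyl carbons, C7 and C5. The keto amide splits into two molecules, methylketene `C[CH:8]=[C:5]=O` and acetamide `C[C:7]([NH2:1])=O`. In this one step the C7-N1 bond forms, C8-C7 breaks, C5-N1 breaks and C8-C5 rises to a double bond. At the saddle point N1, C5, C8 and C7 make up a ring of four atoms. In methylketene C5 carries one double bond to C8 and another to its oxygen, and C8 holds its methyl group and hydrogen, with the stereocentre gone. In acetamide C7 bears N1 on the bond that used to run to C8. One level throughout, B3LYP-D3(BJ)/def2-SVP, gas phase, geometries and harmonic frequencies included; in this class one molecule passes through the saddle point; each barrier is taken from the minimum at the reactant end of the path. The energy that vibrations keep at absolute zero, the zero-point energy, differs between starting point and saddle point: that difference is added to the electronic barrier. This step's barrier is 58.5 kcal/mol in electronic energy and 56.9 kcal/mol with zero-point energy: a correction of -1.6 kcal/mol. 387 steps counted for the class: a median correction of -2.6 kcal/mol, four in five between -3.4 kcal/mol and -1.6 kcal/mol; this step's correction lies at the upper end of that range. The rule to carry over: electronic barrier less 2.6 kcal/mol gives the barrier with zero-point energy, within 1.0 kcal/mol for at least four in five counted steps. For this step the median correction gives 55.9 kcal/mol, the computed barrier 56.9 kcal/mol: a gap of 1.0 kcal/mol, inside the margin.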